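How high is the barrier for this step? I start with the drawing: `[CuH:1]<-1<-2(<-[P](CC[P]2(C(C)C)C(C)C)(C(C)C)C(C)C)<-[CH2:2]=[CH:3]1C[C@@]1(C(F)(F)F)c2c(NC(=O)O1)ccc(Cl)c2>>[Cu:1]<-1([CH2:2][CH2:3]C[C@@]2(C(F)(F)F)c3c(ccc(c3)Cl)NC(=O)O2)<-[P](C(C)C)(C(C)C)CC[P]1(C(C)C)C(C)C`.

As drawn, the step is an insertion of an alkene into a copper-hydrogen bond that leaves copper on the end carbon.

I look at the metal first. Cu1 carries H1 and also holds the alkene C2-C3 side-on. At the start Cu1 holds bis(diisopropylphosphino)ethane. Its two phosphorus atoms and the ethane bridge form a five-membered ring with Cu1, and that ring stays intact across the step.

Now the alkene. C2 is a bare methylene. C3 carries one hydrogen and a side chain. That chain ends in a chlorinated benzene fused to a six-membered carbamate ring, and the ring carbon joined to the chain also bears a trifluoromethyl group. This carbon is a stereocentre, and the step leaves it untouched.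

Which atoms move? By the drawing, C3-H1 forms while Cu1-H1 and Cu1-C3 break. In the product drawing, Cu1 holds C2 alone from the former alkene, C2-C3 is a single bond, and C3 has become a methylene.

The drawing leaves me some questions. Which way does the hydrogen add? The drawing fixed the direction of addition, the calculation did not choose it, and the direction that puts Cu1 on C3 is not told here. Is any other part of the molecule in play? No other reactive group of the molecule was tried. Which spin state do I assign? The complex was taken as a singlet throughout.

The origin of both energies and geometries is OrbMol v2, a neural network potential; it was trained to reproduce ωB97M-V/def2-TZVPD, and a small network, taught at that level on copper hydride insertions that leave copper on the inner carbon and on like steps at other metals, but on none that leave copper on the end carbon, corrected both geometries and energies.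

I take the copper hydride first. Cu1-H1 is 1.59 Å before the step and 1.62 Å at the saddle point. Then I take the metal and the inner alkene carbon. Before the step Cu1-C3 is 2.16 Å, at the transition state 2.11 Å. Next comes the new bond. C3-H1 comes to 1.65 Å in the transition structure. The alkene itself comes last. C3-C2 is 1.36 Å before the step and 1.42 Å at the saddle point. What do I have after the step? No bond lengths are quoted for the end, as too few were checked.

The measure is gas-phase electronic energy, from the starting minimum.

Back to my first question: I read a 10.8 kcal/mol barrier.

One initial conformer lies behind the barrier.

Now the other side of the profile. The step ends 12.8 kcal/mol below its start. The same profile gives a barrier that comes to 23.6 kcal/mol for the way back. I add one note to these energies. Zero-point energy is left out of the electronic energies, and a hydrogen moves in this step.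

Just this one step of the cycle was calculated.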